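`FC(F)(F)[C:1]([CH:8]=[CH2:7])=[CH2:4].FC[CH:3]=[O:6]`

The forecaster began where your eye should go too, at the trifluoromethyl group on C1: `FC(F)(F)[C:1]([CH:8]=[CH2:7])=[CH2:4].FC[CH:3]=[O:6]>>FC[C@@H:3]1[CH2:7][CH:8]=[C:1](C(F)(F)F)[CH2:4][O:6]1`. The step drawn here, read from left to right, is a hetero-Diels-Alder reaction of a diene with a heterodienophile. Partner A is `[CH2:7]=[CH:8][C:1](=[CH2:4])C(F)(F)F`, which bears C1, C4, C7 and C8, and partner B is `[O:6]=[CH:3]CF`, which bears C3 and O6.

Read the drawing with me. C3 and O6 make up the carbonyl group of partner B, and C3 also bears the fluoromethyl group. C4 and C7 are the two methylene ends of partner A. Two bonds form, C7-C3 and C4-O6, and they close a ring of six atoms. C8-C1 rises to a double bond, and C1-C4, C7-C8 and C3-O6 drop to single bonds.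

What did the forecaster make of the substituents? It reasoned that the trifluoromethyl group would drain electron density from partner A. It thought that the fluoromethyl group would make the oxygen of partner B less willing to donate. The forecaster concluded that neither partner would be activated in a complementary sense. It judged that the barrier should stand considerably above that of an activated pair.

And the geometry? The forecaster reasoned that C3 would be the electrophilic centre and that C7 would be the more nucleophilic end. It expected C7-C3 to be the more advanced bond. It thought that O6 would be less willing to bond to C4 beside C1. It pictured two partial bonds and a transition state that should be central.

Now open the optimised saddle point with me. Along the path the bonds change in one stage. How long are the new bonds? Start with the carbon-carbon contact, where the optimised structure has C7-C3 at 2.08 Å at the transition state. The forecast of 2.05 Å for C7-C3 proved 0.03 Å too short, which counts as a hit. Over on the oxygen side, you find C4-O6 at 2.01 Å. The forecast of 2.15 Å for C4-O6 proved 0.14 Å too long, which counts as a hit.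

How far have the bonds come? You need one convention here: by bond order is meant the Wiberg bond order in the IAO basis, by charge the IAO charge. The two new contacts carry a bond order of 0.43 for C7-C3 at the transition state and a bond order of 0.36 for C4-O6. Elsewhere in the ring you read a bond order of 1.36 for C8-C1 and a bond order of 1.45 for C3-O6. C7-C3 has covered 44% of the way to its product bond order, and C4-O6 has covered 37% of the way to its product bond order. On average the two forming bonds stand at 40% of their change in bond order. The blind forecast that the transition state would be central holds: the transition state is central.

What happens to the charge between the two molecules? Partner A has given up 0.18 e of charge at the transition state, and partner B has taken up 0.18 e of charge at the transition state.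

Now you can turn to the energies. Unless something else is named, an energy here is an electronic energy at B3LYP-D3(BJ)/def2-SVP in the gas phase and a barrier is counted from the separated molecules. The path computed for this step runs through the exo saddle point, though the endo one is lower in energy. For the whole step, the calculation arrives at a reaction energy of -32.8 kcal/mol between the separate, relaxed molecules of the two sides, in electronic energy at B3LYP-D3(BJ)/def2-SVP in the gas phase. On the same structures, a second basis set brings a barrier of 20.6 kcal/mol above the separated molecules, in electronic energy at B3LYP-D3(BJ)/def2-TZVP//B3LYP-D3(BJ)/def2-SVP in the gas phase. A second functional brings a barrier of 15.2 kcal/mol above the separated molecules, in electronic energy at PBE0-D3(BJ)/def2-SVP//B3LYP-D3(BJ)/def2-SVP in the gas phase. And a continuum around the molecules? Going from the gas phase to the SMD (solvation model based on density) continuum model of acetonitrile at B3LYP-D3(BJ)/def2-SVP, in electronic energy, moves the barrier, counted from the separated molecules, by 0.1 kcal/mol: the two values count as about the same.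

Last, split the climb into what each partner pays and what their contact gives back. The 23.7 kcal/mol of electronic energy to distort partner A, the 13.0 kcal/mol of electronic energy to distort partner B and the electronic interaction energy of -19.8 kcal/mol between them add up to the barrier of 16.9 kcal/mol in electronic energy above the separated molecules at B3LYP-D3(BJ)/def2-SVP in the gas phase. The blind forecast of 27.0 kcal/mol for the barrier in electronic energy above the separated molecules at B3LYP-D3(BJ)/def2-SVP in the gas phase proved 10.1 kcal/mol too high.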